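This case begins with what a forecaster had in hand, which was the drawn reaction and the list of bonds that change: `O=c1oc2ccccc2[c:1]([O-:4])c1[C@H]1OCCc2ccccc21.C[CH2:2][Br:6]>>C[CH2:2][O:4][c:1]1c([C@H]2OCCc3ccccc32)c(=O)oc2ccccc21.[Br-:6]`. The forecaster had no number from any calculation. The change drawn is a halide displacement at carbon by an aryloxide. O4 bears the formal negative charge and is bonded to C1 of the fused lactone ring system. C2 is the methylene carbon of the bromoethane and carries Br6. O4-C2 forms and C2-Br6 breaks, and in the product O4 carries the ethyl group beside a bromide ion.

The forecaster reasoned that the charge of the anion was shared between O4, a neighbouring ring carbon and the lactone carbonyl oxygen. It judged O4 a weak oxygen nucleophile for that reason. The forecaster argued that part of this sharing would be given up as charge concentrated on O4 and flowed to bromine. The forecaster expected an added cost from the isochroman group near O4 and from the methyl group on C2. The forecaster reasoned that electrostatic attraction would hold the two partners together and that the full central barrier would be felt. The forecaster expected the somewhat tighter transition state to add only a small correction. From these considerations the forecaster concluded on one figure for the barrier. For the geometry the forecaster assumed a mildly exothermic step, since bromide and the oxyanion both seemed stabilized. It pictured a roughly central transition state, and it judged that both changing bonds would have lengths typical of a charge-delocalized substitution.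

The energies and structures were taken from a neural network potential named OrbMol v2. The measure is gas-phase free energy (298 K, 1 atm, Grimme's treatment of low modes), from the two partners' complex, if nothing else is said. For the height of this step, the calculation arrives at a 22.4 kcal/mol barrier. The blind guess of 21.0 kcal/mol for the barrier lay 1.4 kcal/mol too low. The path started from one initial conformer.

Wiberg bond orders and charges stem from GFN2-xTB. On the charge of the two partners, the substrate has given up charge at the saddle point, and the bromoethane has taken up charge at the transition state. The saddle point shows a bond order of 0.32 for O4-C2 in the transition state, a bond order of 0.48 for C2-Br6 and a bond order of 1.35 for C1-O4.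

Now the lengths, taking the bond to bromine. The reactant side has C2-Br6 of length 1.97 Å at the reactant end, and the saddle point has C2-Br6 measuring 2.53 Å at the saddle. The forecast of 2.42 Å for C2-Br6 proved 0.11 Å too short. The bond to oxygen comes next. The product side has O4-C2 at 1.46 Å at the product end of the path, and the saddle point has O4-C2 of length 2.00 Å in the transition structure. The forecast of 1.98 Å for O4-C2 was 0.02 Å too short. The potential was built to copy ωB97M-V with def2-TZVPD.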